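A: The forecaster could see the structures and the bonds that change, and it could see no number of the calculation. The step as drawn is `COC(=O)[C@H]1C(C)(C)[C@H:4]2[N:2]=[N:3][C@:1]1(CO)[N:5]=[N:7]2>>COC(=O)[C@H]1C(C)(C)[CH:4]=[N:2][N:3]=[C:1]1CO.[N:7]#[N:5]`.

B: What kind of step is that?

A: As drawn, from left to right, this step is a retro-Diels-Alder loss of dinitrogen from the bridged adduct of an azine and an alkene or allene.

B: Walk me through the drawing.

A: C1 and C4 are the bridgeheads, and three bridges of two atoms each link them. One bridge is N3 and N2, another is N5 and N7, and the third is a pair of carbons. C1 bears the hydroxymethyl group and is joined to the carbon with the ester group. C4 bears one hydrogen and is joined to the carbon with the two methyl groups.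

B: Which bonds go?

A: C1-N5 and N7-C4 break, and N5-N7 rises to a triple bond as dinitrogen leaves. C1-N3 and C4-N2 each rise to a double bond, and N2-N3 drops to a single bond. What remains is a six-membered ring of C1, N3, N2, C4 and the two carbons.

B: What did the forecaster make of that?

A: The forecaster reasoned that the two nitrogen bridges would repel each other. It expected a low barrier from that repulsion and from the very stable products.

B: And the look of the transition state?

A: It reasoned that the step would run strongly downhill, and it expected an early transition state. The forecaster thought that the breaking bonds should be stretched only modestly from their starting lengths.

B: Did it treat the two bridgeheads alike?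

A: The forecaster judged that the more substituted bridgehead C1 would stabilise developing positive or radical character better. It expected C1-N5 to be a little longer than N7-C4 at the transition state. It thought that the difference should stay small.

B: How high is the climb, then?

A: Energies are given in electronic energy at ωB97M-V/def2-TZVP//B3LYP-D3(BJ)/def2-SVP in the gas phase and a barrier is counted from the reactant at its lowest located minimum, unless something else is named. For the step as a whole the calculation finds a reaction energy of -37.5 kcal/mol in electronic energy between the separate, relaxed molecules of the two sides at ωB97M-V/def2-TZVP//B3LYP-D3(BJ)/def2-SVP in the gas phase. The climb comes out as a 12.7 kcal/mol barrier in electronic energy above the reactant at its lowest located minimum at ωB97M-V/def2-TZVP//B3LYP-D3(BJ)/def2-SVP in the gas phase. The blind forecast of 16.0 kcal/mol for the barrier in electronic energy above the reactant at its lowest located minimum at ωB97M-V/def2-TZVP//B3LYP-D3(BJ)/def2-SVP in the gas phase was 3.3 kcal/mol too high.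

B: Is that a true saddle point?

A: The optimised structure has a single imaginary frequency of 507i cm-1, and along the path the bonds change in one stage. Of the stretching of the two breaking bonds in the imaginary mode, C1-N5 makes up 49%.

B: Take C1-N5.

A: The computed path has a C1-N5 distance of 1.48 Å at the reactant end of the path and then a C1-N5 distance of 1.88 Å at the transition state. The forecast of 2.10 Å for C1-N5 was 0.22 Å too long.

B: And N7-C4?

A: Here the path opens with an N7-C4 distance of 1.47 Å at the reactant end of the path and then comes to an N7-C4 distance of 1.76 Å at the transition state. The forecast of 2.02 Å for N7-C4 was 0.26 Å too long. Side by side, N7-C4 at the transition state, 1.76 Å, is shorter than C1-N5, 1.88 Å.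

B: Bond orders next?

A: Bond orders are Wiberg bond orders in the IAO basis and charges are IAO charges, at B3LYP-D3(BJ)/def2-SVP. The two breaking bonds show C1-N5 with a bond order of 0.52 at the transition state and N7-C4 with a bond order of 0.61.

B: And the bonds around them?

A: The ring carries C1-N3 with a bond order of 1.28, C4-N2 with a bond order of 1.26 and N2-N3 with a bond order of 1.54. The departing unit has N5-N7 with a bond order of 2.34.

B: What about the charges on the departing pair?

A: The calculation has N5 with a charge of -0.12 e at the reactant end of the path and then N5 with a charge of -0.06 e at the transition state. Its partner shows N7 with a charge of -0.10 e at the reactant end of the path and then N7 with a charge of -0.04 e at the transition state.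

B: How far along are the two breaking bonds?

A: C1-N5 has covered 47% of the way to its product bond order, and N7-C4 has covered 38% of the way to its product bond order. On average the two breaking bonds stand at 42% of their change in bond order, with a synchronicity of 0.90 at the transition state.

B: What is the character of the saddle point?

A: The blind forecast that the transition state would be early does not hold: the saddle point is central.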